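`c1csc([C:6]#[N+:9][O-:5])c1.CS(=O)(=O)/[CH:2]=[CH:7]/C`

Two bonds have to be made in this step, C6-C7 and O5-C2, and the drawing shows none broken outright: `c1csc([C:6]#[N+:9][O-:5])c1.CS(=O)(=O)/[CH:2]=[CH:7]/C>>CS(=O)(=O)[C@H:2]1[O:5][N:9]=[C:6](c2cccs2)[C@@H:7]1C`. As drawn, from left to right, this step is a 1,3-dipolar cycloaddition of a nitrile oxide to an alkene. On the left, C6 carries the thiophene ring and is joined to N9, which bears O5. In the second molecule, C2 carries the methylsulfonyl group and C7 the methyl group. C7-C2 drops to a single bond, and C6-N9 drops from a triple to a double bond. The product holds a ring of five atoms: C2, O5, N9, C6 and C7.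

One saddle point connects these structures, and its height can be quoted in several ways. How high is it in bare electronic energy? What becomes of that height as each further term enters? From which minimum is the count taken?

A convention is needed for the height: unless something else is named, barriers are counted from the separated molecules and given in electronic energy, in the gas phase, at ωB97M-V/def2-TZVP//B3LYP-D3(BJ)/def2-SVP. On that footing the saddle point stands at a barrier of 11.9 kcal/mol at ωB97M-V/def2-TZVP//B3LYP-D3(BJ)/def2-SVP in the gas phase, in electronic energy, above the separated molecules.

The next term comes from the vibrations. Zero-point energy is the vibrational energy that a molecule keeps even in its lowest vibrational state. Including it, the calculation arrives at a barrier of 12.8 kcal/mol at ωB97M-V/def2-TZVP//B3LYP-D3(BJ)/def2-SVP in the gas phase, in electronic energy with zero-point energy, above the separated molecules. The barrier, counted from the separated molecules, moves by 0.9 kcal/mol when electronic energy with zero-point energy takes the place of electronic energy at B3LYP-D3(BJ)/def2-SVP in the gas phase: the two values count as about the same.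

Enthalpy is the following entry, with a barrier of 12.3 kcal/mol at ωB97M-V/def2-TZVP//B3LYP-D3(BJ)/def2-SVP in the gas phase, in enthalpy, above the separated molecules. The barrier, counted from the separated molecules, moves by 0.4 kcal/mol when enthalpy takes the place of electronic energy at B3LYP-D3(BJ)/def2-SVP in the gas phase: the two values count as about the same.

What happens at the step to free energy? The computed figure here is a barrier of 25.7 kcal/mol at ωB97M-V/def2-TZVP//B3LYP-D3(BJ)/def2-SVP in the gas phase, in free energy (harmonic, 1 atm), above the separated molecules. The barrier, counted from the separated molecules, rises by 13.8 kcal/mol when free energy (harmonic, 1 atm) takes the place of electronic energy at B3LYP-D3(BJ)/def2-SVP in the gas phase.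

Two settings remain within free energy: the handling of the low modes and the standard state. Changing the low modes alone leads to a barrier of 27.0 kcal/mol at ωB97M-V/def2-TZVP//B3LYP-D3(BJ)/def2-SVP in the gas phase, in free energy (low modes after Grimme, 1 atm), above the separated molecules. Changing the standard state alone leads to a barrier of 23.8 kcal/mol at ωB97M-V/def2-TZVP//B3LYP-D3(BJ)/def2-SVP in the gas phase, in free energy (harmonic, 1 M), above the separated molecules. Changing both leads to a barrier of 25.1 kcal/mol at ωB97M-V/def2-TZVP//B3LYP-D3(BJ)/def2-SVP in the gas phase, in free energy (low modes after Grimme, 1 M), above the separated molecules. The barrier, counted from the separated molecules, rises by 13.2 kcal/mol when free energy (low modes after Grimme, 1 M) takes the place of electronic energy at B3LYP-D3(BJ)/def2-SVP in the gas phase.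

That leaves the question of the zero. The same saddle point, referred to the complex of the two partners, has a barrier of 20.2 kcal/mol at ωB97M-V/def2-TZVP//B3LYP-D3(BJ)/def2-SVP in the gas phase, in electronic energy, above the complex of the two partners. The corresponding free-energy entry is a barrier of 21.7 kcal/mol at ωB97M-V/def2-TZVP//B3LYP-D3(BJ)/def2-SVP in the gas phase, in free energy (low modes after Grimme, 1 M), above the complex of the two partners.

Beyond the saddle point, the path runs on to the ring. It ends on a -42.4 kcal/mol reaction energy at ωB97M-V/def2-TZVP//B3LYP-D3(BJ)/def2-SVP in the gas phase, in electronic energy, between the minima at the two ends of the path. The geometry method has a -33.4 kcal/mol reaction energy at B3LYP-D3(BJ)/def2-SVP in the gas phase, in electronic energy, between the minima at the two ends of the path.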